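The question: in the step `C[C:4]#[N+:3][C-:9](c1ccc(C(F)(F)F)cc1)[CH:6]=[CH2:1]>>C[C:4]1=[N:3][C:9](c2ccc(C(F)(F)F)cc2)=[CH:6][CH2:1]1`, which bonds are new on the product side, which are gone, and what sits at the reacting atoms? A methyl group sits on C4, and C9 carries a para-trifluoromethylphenyl group. C1 is a methylene end with two hydrogens, and its neighbour C6 carries one hydrogen.

The step drawn here, read from left to right, is a 1,5-electrocyclisation of a C-vinyl nitrile ylide.

The reactant is an open chain. C4 is triple-bonded to N3, N3 is singly bonded to C9, C9 is singly bonded to C6, and C6 is doubly bonded to C1. The drawing places a positive formal charge on N3 and a negative one on C9, and C9 bears no hydrogen. C4 and C1 stand at the two ends of this chain.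

The product is a five-membered ring of one nitrogen and four carbons, and it is drawn with no formal charges.

The new bond is C4-C1, and it closes the ring. No link between two atoms is gone on the product side. C4-N3 drops to a double bond, C6-C1 drops to a single bond, and C9-C6 rises to a double bond. C4 has two neighbours on the reactant side and three on the product side. C1, a chain end on the reactant side, is a ring methylene on the product side, bonded to both C4 and C6.

By reaction energy is meant the difference between the reactant and the product, each at its lowest located minimum; all energies are electronic energies in the gas phase; one set of geometries, optimised at B3LYP-D3(BJ)/def2-SVP, serves both levels. The reaction energy of this step is -48.0 kcal/mol at M06-2X/def2-TZVP, -52.1 kcal/mol at ωB97M-V/def2-TZVP; the shift is -4.1 kcal/mol. For this class (99 counted steps), shifts run from -4.2 kcal/mol to -3.2 kcal/mol in eight cases of ten, with a median of -3.9 kcal/mol; among those counted, this step lies inside that span. With a further step of this class in hand, its reaction energy at M06-2X/def2-TZVP less 3.9 kcal/mol stands for the one at ωB97M-V/def2-TZVP, usually to within 0.7 kcal/mol, as far as that span reaches from the median; such a margin covers the move from one level to the other and says nothing of the error left at the second. Applied to this step, the rule turns -48.0 kcal/mol into -51.9 kcal/mol (less 3.9 kcal/mol); at ωB97M-V/def2-TZVP the calculation gives -52.1 kcal/mol, 0.2 kcal/mol away, inside the margin.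

How often such an estimate holds was counted on some computed cases of the class; for further cases it may hold less often.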